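What exactly happens in `Brc1ccc([C:7]#[CH:1])cc1.C[B:6](C)[Cl:2]>>C[B:6](C)/[CH:1]=[C:7](/c1ccc(Br)cc1)[Cl:2]`, and what margin do I keep on the computed barrier of a step like this one?

C1-B6 and C7-Cl2 have to be made, and B6-Cl2 has to be broken. As drawn, from left to right, this step is a haloboration of an alkyne, boron and the halogen adding to one side over four centres.

Let us take the two molecules in turn. The alkyne carries a hydrogen on C1, its terminal carbon, and a benzene ring on C7, its inner carbon; a bromine atom stands on that ring, para to C7. The boron partner has B6 bonded to two methyl groups and to Cl2, which gives B6 three neighbours. In the product B6 again has three neighbours, with C1 in the place of Cl2. Cl2 passes from B6 to C7. C1 ends up bearing its hydrogen and B6, while C7 bears Cl2 and the benzene ring. C1-C7, a triple bond in the alkyne, is a double bond in the product, and B6 and Cl2 stand cis across it.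

Nothing was optimised in a solvent model: the gas-phase geometries are kept, and the energy in such a model is computed on them as they are; barriers are heights above the separated molecules; every barrier here is an electronic energy at B3LYP-D3(BJ)/def2-SVP. This step has a barrier of 11.1 kcal/mol in the gas phase and one of 10.0 kcal/mol in a conductor-like polarizable continuum model of toluene: the change of medium shifts the barrier by -1.1 kcal/mol. Among the steps counted for the class, 87 in all, the shift of the barrier has -1.9 kcal/mol as its median and -3.0 kcal/mol to -0.9 kcal/mol as the span of eight in ten; this step, itself counted, lies within that span. When a further step of the class is taken up, the barrier in the gas phase less 1.9 kcal/mol serves as the estimate of the one in the conductor-like model of toluene; that estimate has a margin of 1.1 kcal/mol, the farthest that the span runs from its median; the margin speaks of the shift alone and leaves open whether the continuum model is right; the margin of this class is larger than half of its median shift (1.1 kcal/mol against 1.9 kcal/mol): in eight of ten counted steps the barrier shifts the same way, by -3.0 kcal/mol at one end and -0.9 kcal/mol at the other, so the class gives the direction and not the size. For the step at hand, 11.1 kcal/mol less 1.9 kcal/mol gives 9.2 kcal/mol, beside 10.0 kcal/mol computed in the conductor-like model of toluene; the two lie 0.8 kcal/mol apart, inside the margin; the barrier in the gas phase, left as it is, lies 1.1 kcal/mol from the value computed in the conductor-like model of toluene.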